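`N#Cc1ccc(/[N:5]=[CH:8]/[O:9][c:1]2ccccc2)cc1`

C1-N5 forms and C1-O9 breaks in `N#Cc1ccc(/[N:5]=[CH:8]/[O:9][c:1]2ccccc2)cc1>>N#Cc1ccc([N:5]([CH:8]=[O:9])[c:1]2ccccc2)cc1`. As drawn, from left to right, this step is a Chapman rearrangement.

The reactant, `N#Cc1ccc(/[N:5]=[CH:8]/[O:9][c:1]2ccccc2)cc1`, is an imidate. On one side stands a benzene ring with a cyano group on one carbon and N5 on the carbon para to it. N5 is doubly bonded to C8, and that aryl ring is the only other group on N5. C8 bears one hydrogen, the double bond to N5 and a single bond to O9. O9 links C8 to C1, and C1 is a ring carbon of an unsubstituted phenyl ring. The four labelled atoms thus form the chain N5, C8, O9, C1, with N5 and C1 at its two ends and no bond between them in the reactant. No atom in either structure carries a formal charge. The cyano group stands outside the bonds that change, and its atoms carry no labels.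

Four bonds change. The phenyl ring, attached through C1, passes from O9 to N5. O9-C8 rises to a double bond, and C8-N5 drops to a single bond. The product, `N#Cc1ccc([N:5]([CH:8]=[O:9])[c:1]2ccccc2)cc1`, is a formamide: O9 is now a carbonyl oxygen on C8, which keeps its hydrogen, and N5 bears three single bonds, to the phenyl ring, to the para-cyanophenyl ring and to C8.

Counted from the reactant at its lowest located minimum: electronic energies, gas phase, geometries from B3LYP-D3(BJ)/def2-SVP throughout. 45.0 kcal/mol at B3LYP-D3(BJ)/def2-SVP, 43.9 kcal/mol at B3LYP-D3(BJ)/def2-TZVP: this step's barrier moves by -1.1 kcal/mol between the two. Eight of ten of the 102 steps of its class computed alike show a move between -1.8 kcal/mol and +0.1 kcal/mol, with a median of -0.5 kcal/mol: this step lies inside that span. Between B3LYP-D3(BJ)/def2-SVP and B3LYP-D3(BJ)/def2-TZVP the class's median move is small, -0.5 kcal/mol: on a next step of this class computed alike it is the allowance that counts: 1.3 kcal/mol around the barrier at B3LYP-D3(BJ)/def2-SVP with the median added, as in eight of ten or more of these steps. Held against this step: the sum, 44.5 kcal/mol, lies 0.6 kcal/mol from the barrier at B3LYP-D3(BJ)/def2-TZVP, 43.9 kcal/mol: inside the allowance.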